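What can be trusted before any calculation is the drawing. For the difluoromethyl member it shows `C[C:4]1=[CH:6]C[CH:9]=[CH:2]1.FC(F)[CH:8]=[O:5]>>C[C:4]1=[CH:2][C@@H:9]2C[C@H:6]1[O:5][C@H:8]2C(F)F`, and for the propyl member `C[C:4]1=[CH:6]C[CH:9]=[CH:2]1.CCC[CH:8]=[O:5]>>CCC[C@@H:8]1[C@@H:9]2C[C@@H:6]([C:4](C)=[CH:2]2)[O:5]1`. The ring partner is the same in both: a five-membered ring with a methyl group on C4 and a methylene carbon between C6 and C9. C6 and C9 are the two ends of the diene. Two bonds form, C9-C8 and C6-O5. C2-C4 rises to a double bond, and C4-C6, C2-C9 and C8-O5 drop to single bonds. What varies sits on C8, the aldehyde carbon: a difluoromethyl group in one member, a propyl group in the other. C8 is itself an atom that receives a new bond.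

What could one say from this alone? The forecaster reasoned that an aldehyde carbonyl would be a poor partner by itself. The forecaster thought that anything making the carbonyl more electrophilic should lower the barrier. It reasoned that the two fluorines would pull electron density away from the carbonyl carbon and make C8 a better acceptor for attack from C9. It expected the propyl group to act as a weak donor and leave a sluggish aldehyde. The forecaster concluded that the difluoromethyl member should have the lower barrier, and it guessed a definite size for the gap.

Unless something else is named, barriers are counted from the separated molecules and given in electronic energy, in the gas phase, at ωB97M-V/def2-TZVP//B3LYP-D3(BJ)/def2-SVP. Each member's transition state is the exo one; the endo paths are not compared here. The direction of the effect: the blind forecast that the difluoromethyl member would have the lower barrier holds: the barrier in electronic energy above the separated molecules at ωB97M-V/def2-TZVP//B3LYP-D3(BJ)/def2-SVP in the gas phase for the difluoromethyl member, 14.9 kcal/mol, is lower than that for the propyl member, 23.3 kcal/mol. The blind forecast of 5.0 kcal/mol for the gap by which the difluoromethyl member would lie below the other, both barriers taken in electronic energy above the separated molecules at ωB97M-V/def2-TZVP//B3LYP-D3(BJ)/def2-SVP in the gas phase, came out 3.4 kcal/mol too small. What is the gap itself, stated from one member to the other? The barrier in electronic energy above the separated molecules at ωB97M-V/def2-TZVP//B3LYP-D3(BJ)/def2-SVP in the gas phase of the propyl member lies 8.4 kcal/mol above that of the difluoromethyl member.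

A gap between two barriers leaves open what the bonds are doing at the top. What has to be known next is how far each forming bond has come in each member. The bond orders are of Wiberg's kind, in the IAO basis, at B3LYP-D3(BJ)/def2-SVP. C8 carries the varied group, and C9-C8 is the bond that ends there. Its partner in closing the ring is C6-O5. Set these two against each other, one member at a time. At the transition state of the difluoromethyl member, C6-O5 is less advanced than C9-C8. At the transition state of the propyl member, C6-O5 is less advanced than C9-C8. Do the shares of change in bond order differ between the members? The two members are about the same in the mean share of their change in bond order that the two forming bonds have made, the share of its change in bond order that C9-C8 has made, the share of its change in bond order that C6-O5 has made and the synchronicity, all at the transition state. And where does the saddle point stand on the path? The transition state is central in both members. Where does each step end? The reaction energy in electronic energy between the separate, relaxed molecules of the two sides at ωB97M-V/def2-TZVP//B3LYP-D3(BJ)/def2-SVP in the gas phase for the propyl member, -11.4 kcal/mol, is higher than that for the difluoromethyl member, -19.3 kcal/mol. One check remains: do the barriers depend on the method used for the structures? The barrier in electronic energy above the separated molecules at B3LYP-D3(BJ)/def2-SVP in the gas phase for the propyl member, 19.3 kcal/mol, is higher than that for the difluoromethyl member, 10.5 kcal/mol.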